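In the reactant `C=C(C)[C:7](N)([C:6]#N)[C-:2]=[NH2+:8]` the carbon C7 is a fully substituted centre. It carries an isopropenyl group, an amino group, the cyano carbon C6 and the carbon C2. As drawn, C2 bears a formal negative charge, has no substituent besides C7 and N8, and is doubly bonded to N8, which is written as a protonated, formally positive nitrogen with two hydrogens. In the product `C=C(C)/[C:7](N)=[C:2](/[C:6]#N)[NH2:8]` neither formal charge remains. The cyano group now sits on C2, N8 is an ordinary amino nitrogen, and C7 keeps its isopropenyl and amino groups.

Reading one structure against the other gives the list of changes. C2-C6 forms. C7-C6 breaks. C2-N8 drops to a single bond, and C2-C7 rises to a double bond. The cyano group thus moves from one carbon to its direct neighbour, and the three atoms C2, C6 and C7 make up the three-membered ring of reacting atoms at the transition state. The isopropenyl group and the amino group on C7 take no part in the list of changing bonds.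

The drawings leave several matters open. How high is the barrier to this shift? Where on the path does the transition state lie? Do the bond changes come in one stage or in several? And how does C6 stand relative to C2 and C7 at the two ends of the stretch in which the bonds change?

Two conventions are needed to follow the path: bond orders are Wiberg bond orders in the IAO basis, and unless something else is named, an energy here is an electronic energy at B3LYP-D3(BJ)/def2-SVP in the gas phase, and a barrier is counted from the minimum at the reactant end of the path.

The place to look near the reactant end is the migrating carbon C6 and its distances to the two carbons between which it moves. The calculation gives that at 5% of the stretch of the path in which the bonds change the electronic energy at B3LYP-D3(BJ)/def2-SVP in the gas phase is 9.8 kcal/mol above the minimum at the reactant end of the path, with C2-C6 at 2.09 Å (bond order 0.11), C7-C6 at 1.51 Å (0.94).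

From there the attention goes to the top of the profile and its position. According to the calculation, the transition state lies at 44% of the stretch of the path in which the bonds change, and judged by how far the bond changes have come, the transition state is central. For the two bonds to C6 the calculation locates each midpoint separately: C2-C6 reaches half of its change at 43% of the stretch of the path in which the bonds change, and C7-C6 reaches half of its change at 56% of that stretch. On the question of stages, along the path the bonds change in one stage.

The height of the saddle point is the next quantity. The path itself yields a 22.3 kcal/mol barrier in electronic energy above the minimum at the reactant end of the path at B3LYP-D3(BJ)/def2-SVP in the gas phase. A single-point evaluation on the same geometries yields a 27.6 kcal/mol barrier in electronic energy above the minimum at the reactant end of the path at ωB97M-V/def2-TZVP//B3LYP-D3(BJ)/def2-SVP in the gas phase.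

What remains is the product end, where the same two distances from C6 are to be inspected again, along with the energy relative to the starting minimum. The calculation gives that at 99% of the stretch of the path in which the bonds change the electronic energy at B3LYP-D3(BJ)/def2-SVP in the gas phase is -1.2 kcal/mol above the minimum at the reactant end of the path, with C2-C6 at 1.44 Å (bond order 1.10), C7-C6 at 2.07 Å (0.11).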